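What happens along the path of this reaction: `C/[CH:3]=[N+:4](/C)[O-:6].c1ccc([C:1](c2ccccc2)=[S:8])cc1>>C[C@@H:3]1[N:4](C)[O:6][C:1](c2ccccc2)(c2ccccc2)[S:8]1`?

Let us begin with the ring of atoms in which the bonds change. Five atoms make it up: C3, N4, O6, C1 and S8. C3, N4 and O6 come from the nitrone, C1 and S8 from the other partner. In the nitrone, C3 is double-bonded to N4 and carries a hydrogen and a methyl group. N4 carries another methyl group and a formal positive charge, and O6, bonded to N4, carries a formal negative charge. In the other partner, C1 is double-bonded to S8 and bears two phenyl groups.

Now read the right side of the arrow. Go around the ring: C3, N4, O6, C1, S8, and back to C3. The sulfur S8 is bonded to C3, the oxygen O6 is bonded to C1, and C1 carries O6, S8 and both phenyl groups. Neither N4 nor O6 carries a formal charge there. Two bonds form: C3-S8 forms, and O6-C1 forms. C3-N4 drops to a single bond, and S8-C1 drops to a single bond. Keep these labels in mind, as all the numbers refer to them.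

As drawn, from left to right, this step is a 1,3-dipolar cycloaddition of a nitrone to a thiocarbonyl group. The other way round in which these two partners could join is not computed here, so this calculation says nothing on which way round is preferred.

Two conventions will help you read the numbers. Throughout, energies are given in electronic energy at B3LYP-D3(BJ)/def2-SVP in the gas phase, unless something else is named, and a barrier is counted from the complex of the two partners. Also, bond orders are Wiberg bond orders in the IAO basis and charges are IAO charges. The path has a single stage.

Where on that path does the transition state lie? The transition state comes at 55% of the stretch of the path in which the bonds change. Look there at C3-S8 and O6-C1. 55% into the stretch of the path in which the bonds change, the electronic energy at B3LYP-D3(BJ)/def2-SVP in the gas phase stands at 8.1 kcal/mol above the complex of the two partners; C3-S8 is 2.33 Å long (bond order 0.43), O6-C1 is 2.09 Å long (0.36).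

How high is the transition state? Its height comes out as an 8.1 kcal/mol barrier in electronic energy above the complex of the two partners at B3LYP-D3(BJ)/def2-SVP in the gas phase, beside a 10.2 kcal/mol barrier in electronic energy above the complex of the two partners at ωB97M-V/def2-TZVP//B3LYP-D3(BJ)/def2-SVP in the gas phase.

How far have the two forming bonds come at the transition state? The two forming bonds have made 42% of their change in bond order at the transition state, on average: by that measure (under 40% early, over 60% late) it is central; where it lies on the way, in per cent of the stretch, is another measure.

Now stay with C3-S8 and O6-C1 on the other side of the transition state. 99% into the stretch of the path in which the bonds change, the electronic energy at B3LYP-D3(BJ)/def2-SVP in the gas phase stands at 3.7 kcal/mol below the complex of the two partners; C3-S8 is 1.91 Å long (bond order 0.89), O6-C1 is 1.51 Å long (0.86). The point at 99% of that stretch is not the path's end: its energy stands 5.6 kcal/mol above the minimum at the product end of the path. For the step as drawn, the calculation gives a reaction energy of -9.3 kcal/mol in electronic energy between the minima at the two ends of the path at B3LYP-D3(BJ)/def2-SVP in the gas phase.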